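Look at the drawn reaction with me, and start with the groups that sit on the reacting atoms: `CC(=O)[C:1]#[N+:8][O-:9].CC(=O)[C:5]#[CH:3]>>CC(=O)[c:1]1[n:8][o:9][c:5](C(C)=O)[cH:3]1`. The step drawn here, read from left to right, is a 1,3-dipolar cycloaddition of a nitrile oxide to an alkyne.

What do you see on the left? The nitrile oxide, `CC(=O)[C:1]#[N+:8][O-:9]`, has an acetyl group on C1. C1 is joined by a triple bond to N8, which bears a formal plus charge, and N8 is bonded to O9, which bears a formal minus charge. And the alkyne, `[CH:3]#[C:5]C(C)=O`? Its triple bond lies between C3 and C5. C5 carries another acetyl group, and C3 carries one hydrogen. You therefore have an acetyl group on each molecule, its carbonyl carbon bonded directly to a reacting atom, and no bond of either acetyl group is among those that change.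

Which bonds have to form? Two of them. C1-C3 joins the carbon of the nitrile oxide to the hydrogen-bearing end of the alkyne, and O9-C5 joins the oxygen of the nitrile oxide to the end that carries the acetyl group. What about the two triple bonds? C1-N8 is drawn triple on the left and as a ring bond on the right, and the same holds for C3-C5. At the saddle point, the reacting atoms form a ring of five atoms.

What is new in the product, `CC(=O)[c:1]1[cH:3][c:5](C(C)=O)[o:9][n:8]1`? A ring through C1, N8, O9, C5 and C3, closed by the new bonds C1-C3 and O9-C5. C1 now bears its acetyl group, N8 and C3, while C5 bears its acetyl group, O9 and C3.

Barriers from the separated molecules, in electronic energy, in the gas phase, on geometries optimised at B3LYP-D3(BJ)/def2-SVP. 9.7 kcal/mol at M06-2X/def2-TZVP, 8.1 kcal/mol at ωB97M-V/def2-TZVP: this step's barrier moves by -1.6 kcal/mol between the two. Eight of ten of the 111 steps of its class computed alike show a move between -3.8 kcal/mol and -1.5 kcal/mol, with a median of -2.9 kcal/mol: this step lies inside that span. In eight of ten or more of these steps the class's median, added to the barrier at M06-2X/def2-TZVP, gave the barrier at ωB97M-V/def2-TZVP to within 1.4 kcal/mol: on a next step of the class computed alike allow for that much. This step's own sum, 6.8 kcal/mol, misses its barrier at ωB97M-V/def2-TZVP by 1.3 kcal/mol: within the allowance; without the median added the miss is 1.6 kcal/mol; this step is one of the 111 steps counted.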